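Notes to self on one fork. All four paths start from the same two molecules, `CC(C)/[CH:3]=[S+:6]/[O-:4]` and `CCO[C:5](C)=[CH2:1]`. In the first, C3 carries the isopropyl group and a double bond to S6, and S6 carries O4; the drawing puts a formal positive charge on S6 and a formal negative charge on O4. In the second, C5 carries the ethoxy group and a methyl group, and its double bond goes to the methylene carbon C1.

The chain C3, S6, O4 closes onto the two carbons C1 and C5 to give a ring of five atoms. On every path, C3-S6 drops to a single bond. C1-C5 drops to a single bond as well. What differs is which end goes where, and then the shape.

In one pair, C3-C1 forms and O4-C5 forms: `CC(C)/[CH:3]=[S+:6]/[O-:4].CCO[C:5](C)=[CH2:1]>>CCO[C@@:5]1(C)[O:4][S:6][C@@H:3](C(C)C)[CH2:1]1`. The ring runs O4, S6, C3, C1, C5, with the substituted carbon C5 bonded to oxygen. The exo path leads to `CCO[C@]1(C)C[C@H](C(C)C)SO1` and the endo path to `CCO[C@@]1(C)C[C@H](C(C)C)SO1`.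

In the other pair, C3-C5 forms and O4-C1 forms: `CC(C)/[CH:3]=[S+:6]/[O-:4].CCO[C:5](C)=[CH2:1]>>CCO[C@:5]1(C)[C@H:3](C(C)C)[S:6][O:4][CH2:1]1`. The ring runs C5, C3, S6, O4, C1, with C5 bonded to the carbon C3 that bears the isopropyl group. The exo path leads to `CCO[C@@]1(C)COS[C@H]1C(C)C` and the endo path to `CCO[C@]1(C)COS[C@H]1C(C)C`. Endo and exo go by the alkene's methyl group here, and not by its ether group.

One convention for later: the charges are IAO charges and the bond orders are of Wiberg's kind, in the IAO basis, at B3LYP-D3(BJ)/def2-SVP. Open questions: how far have the two new bonds come at each transition state? How high is each barrier? Which matters for the barrier, the choice of carbon at oxygen or the choice of exo or endo?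

Start with the pair that has C5 at oxygen. On the way to the ring, the calculation finds 2.10 Å for C3-C1 and 2.60 Å for O4-C5 at the transition state of the exo substituted carbon at oxygen path. C3-C1 is further along than O4-C5 at the transition state of the exo substituted carbon at oxygen path, and the transition state of the exo substituted carbon at oxygen path is early. Its endo twin shows 2.15 Å for C3-C1 and 2.62 Å for O4-C5 at the transition state of the endo substituted carbon at oxygen path. At the transition state of the endo substituted carbon at oxygen path, C3-C1 is further along than O4-C5, and the transition state of the endo substituted carbon at oxygen path is early.

Now the pair with C5 at carbon. The optimised structure of the exo member has 2.23 Å for C3-C5 and 2.07 Å for O4-C1 at the transition state of the exo substituted carbon at carbon path. C3-C5 and O4-C1 are about equally far along at the transition state of the exo substituted carbon at carbon path, and the transition state of the exo substituted carbon at carbon path is early. The endo member has 2.21 Å for C3-C5 and 2.05 Å for O4-C1 at the transition state of the endo substituted carbon at carbon path. C3-C5 and O4-C1 are about equally far along at the transition state of the endo substituted carbon at carbon path, and the transition state of the endo substituted carbon at carbon path is central.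

Now the heights. Energies are given in electronic energy at ωB97M-V/def2-TZVP//B3LYP-D3(BJ)/def2-SVP in the gas phase, unless something else is named, and a barrier is counted from the separated molecules. The calculation comes to a barrier of 15.0 kcal/mol in electronic energy above the separated molecules at ωB97M-V/def2-TZVP//B3LYP-D3(BJ)/def2-SVP in the gas phase on the exo substituted carbon at oxygen path. Beside it stands a barrier of 16.6 kcal/mol in electronic energy above the separated molecules at ωB97M-V/def2-TZVP//B3LYP-D3(BJ)/def2-SVP in the gas phase on the endo substituted carbon at oxygen path. The other pair comes to a barrier of 30.5 kcal/mol in electronic energy above the separated molecules at ωB97M-V/def2-TZVP//B3LYP-D3(BJ)/def2-SVP in the gas phase on the exo substituted carbon at carbon path. Its partner has a barrier of 29.5 kcal/mol in electronic energy above the separated molecules at ωB97M-V/def2-TZVP//B3LYP-D3(BJ)/def2-SVP in the gas phase on the endo substituted carbon at carbon path.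

Within the oxygen pair, the exo substituted carbon at oxygen path is favoured over the endo substituted carbon at oxygen path, of the paths computed: going from the endo substituted carbon at oxygen path to the exo substituted carbon at oxygen path lowers the barrier in electronic energy above the separated molecules at ωB97M-V/def2-TZVP//B3LYP-D3(BJ)/def2-SVP in the gas phase by 1.6 kcal/mol, from 16.6 kcal/mol to 15.0 kcal/mol. Across the fork, going from the exo substituted carbon at carbon path to the exo substituted carbon at oxygen path lowers the barrier in electronic energy above the separated molecules at ωB97M-V/def2-TZVP//B3LYP-D3(BJ)/def2-SVP in the gas phase by 15.5 kcal/mol, from 30.5 kcal/mol to 15.0 kcal/mol. For the endo members, the barrier in electronic energy above the separated molecules at ωB97M-V/def2-TZVP//B3LYP-D3(BJ)/def2-SVP in the gas phase on the endo substituted carbon at oxygen path, 16.6 kcal/mol, is lower than that on the endo substituted carbon at carbon path, 29.5 kcal/mol.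

Next, charge at the transition states. The two carbons of the old double bond carry charge, and the exo members make the contrast. One has -0.33 e on C1 at the transition state of the exo substituted carbon at oxygen path and 0.27 e on C5. The other has -0.23 e on C1 at the transition state of the exo substituted carbon at carbon path and 0.18 e on C5.

O4 carries the formal negative charge in the drawn reactant. Across the four paths, in rising order of the charge on O4 at the transition state: the endo substituted carbon at oxygen path, -0.84 e, and the exo substituted carbon at oxygen path, -0.83 e, about the same; the exo substituted carbon at carbon path, -0.69 e, and the endo substituted carbon at carbon path, -0.68 e, about the same. Does the charge on O4 go along with the barrier here?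

Among the four paths, in every pair that differs in both, the lower barrier in electronic energy above the separated molecules at ωB97M-V/def2-TZVP//B3LYP-D3(BJ)/def2-SVP in the gas phase goes with the more negative charge on O4 at the transition state; in one further pair the barrier differs though that charge does not.

For the rings themselves, in rising order of the reaction energy in electronic energy between the separate, relaxed molecules of the two sides at ωB97M-V/def2-TZVP//B3LYP-D3(BJ)/def2-SVP in the gas phase: the endo substituted carbon at oxygen path, -40.1 kcal/mol, and the exo substituted carbon at oxygen path, -39.3 kcal/mol, about the same; the exo substituted carbon at carbon path, -27.1 kcal/mol; the endo substituted carbon at carbon path, -25.8 kcal/mol. Does the reaction energy go along with the barrier here?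

Among the four paths, in every pair that differs in both, the lower barrier in electronic energy above the separated molecules at ωB97M-V/def2-TZVP//B3LYP-D3(BJ)/def2-SVP in the gas phase goes with the lower reaction energy between the separate, relaxed molecules of the two sides; in one further pair the barrier differs though the reaction energy does not.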